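`CCC[C:2]#[N+:9][S-:7].CS[CH:5]=[CH2:3]`

Question: what happens to the barrier and the transition state when the methylthio group on C5 is exchanged for the cyanomethyl group?

Answer: that exchange is the single change between the two reactions. The methylthio member is drawn as `CCC[C:2]#[N+:9][S-:7].CS[CH:5]=[CH2:3]>>CCC[C:2]1=[N:9][S:7][CH2:3][C@@H:5]1SC`, the cyanomethyl member as `CCC[C:2]#[N+:9][S-:7].N#CC[CH:5]=[CH2:3]>>CCC[C:2]1=[N:9][S:7][CH2:3][C@H:5]1CC#N`. The partner `CCC[C:2]#[N+:9][S-:7]` is common to both: a propyl chain on C2, then N9, then a terminal S7. The alkene carries C3 as its methylene end and C5 as the end with the varied group. In the methylthio member a sulfur atom sits directly on C5; in the cyanomethyl member a methylene carbon stands between C5 and the cyano group. In both, C2-C5 forms and S7-C3 forms in the same step, C2-N9 drops from a triple to a double bond, and C5-C3 drops to a single bond. Each product holds a five-membered ring. The varied group stands on an atom that gains a bond.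

How high is the barrier in each member? How do the two new bonds stand against each other at the transition state? Where does the step end?

For the energies, the level is ωB97M-V/def2-TZVP//B3LYP-D3(BJ)/def2-SVP in the gas phase and the energies are given in electronic energy, unless something else is named; a barrier is counted from the separated molecules. In the calculation, going from the methylthio member to the cyanomethyl member lowers the barrier in electronic energy above the separated molecules at ωB97M-V/def2-TZVP//B3LYP-D3(BJ)/def2-SVP in the gas phase by 1.9 kcal/mol, from 10.9 kcal/mol to 9.0 kcal/mol.

Next comes the transition state of each member. Bond orders are Wiberg bond orders in the IAO basis, at B3LYP-D3(BJ)/def2-SVP. The bond to ask about is C2-C5, which ends on the atom bearing the changed group, and beside it S7-C3 at the other end of the alkene. Which of them has come further in the methylthio member? Here, at the transition state of the methylthio member, C2-C5 and S7-C3 are about equally far along. And in the cyanomethyl member? S7-C3 and C2-C5 are about equally far along at the transition state of the cyanomethyl member. Across the pair, the two members are about the same in the mean share of their change in bond order that the two forming bonds have made, the share of its change in bond order that C2-C5 has made, the share of its change in bond order that S7-C3 has made and the synchronicity, all at the transition state. As for the place on the path, the transition state is early in both members.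

At the end of the step stand the two products: the reaction energy in electronic energy between the separate, relaxed molecules of the two sides at ωB97M-V/def2-TZVP//B3LYP-D3(BJ)/def2-SVP in the gas phase for the methylthio member, -48.8 kcal/mol, and that for the cyanomethyl member, -49.7 kcal/mol, are about the same. For the barriers there is a second reading: the barrier in electronic energy above the separated molecules at B3LYP-D3(BJ)/def2-SVP in the gas phase for the methylthio member, 5.6 kcal/mol, is higher than that for the cyanomethyl member, 3.8 kcal/mol.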